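`C#[C:3][C:6](=[O:5])[NH:2]C`

O5-C3 forms and C6-C3 breaks, and you can read both off the reaction as drawn: `C#[C:3][C:6](=[O:5])[NH:2]C>>C#[C:3][O+:5]=[C-:6][NH:2]C`. A carbon-oxygen bond forms and a carbon-carbon bond breaks: this step and the other members of its class, steps that start from one molecule, taken from two public data sets and computed anew, share this pattern of bonds. In the steps of one class the same bonds change and the same ones share an atom; the members have at most 9 non-hydrogen atoms.

What are you looking at? The reactant is a small secondary amide. Its carbonyl carbon C6 carries the double bond to O5, the amide nitrogen N2, and an ethynyl group attached through C3, the inner carbon of the triple bond. N2 bears one hydrogen and a methyl group, and the terminal alkyne carbon bears one hydrogen. Where does the ethynyl group go? Follow C3: the group passes between two neighbouring atoms, from C6 to O5. What does the saddle point look like in outline? There the reacting atoms C3, C6 and O5 form a ring of three, and N2 lies outside it. And the product? It is again one open-chain molecule, now with the ethynyl group on oxygen. O5 is bonded to two carbons, C3 and C6, and bears a formal positive charge, while C6, with O5 and N2 as its two neighbours, bears a formal negative charge.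

Counted from the minimum at the reactant end of the path: electronic energies, gas phase, geometries from B3LYP-D3(BJ)/def2-SVP throughout. 93.9 kcal/mol at B3LYP-D3(BJ)/def2-SVP, 95.8 kcal/mol at ωB97M-V/def2-TZVP: this step's barrier moves by +1.9 kcal/mol between the two. That move has a median of -2.4 kcal/mol in its class (46 steps computed alike) and runs from -3.9 kcal/mol to -0.3 kcal/mol in eight of ten: this step lies over the upper end of that span. Take the barrier at B3LYP-D3(BJ)/def2-SVP of a next step computed alike and add the median of its class; the barrier at ωB97M-V/def2-TZVP should lie within 2.1 kcal/mol of that: of the steps counted, eight of ten or more bear that out. Left as it stands, this step's 93.9 kcal/mol at B3LYP-D3(BJ)/def2-SVP lies 1.9 kcal/mol from its barrier at ωB97M-V/def2-TZVP; the class's median added gives a sum of 91.5 kcal/mol, 4.3 kcal/mol away: outside the allowance; for this one step adding the median widens the miss. This step is itself among the 46 steps counted.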